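Student: In `C[C@@H](O)CC(N)=O`, how does the hydroxyl oxygen end up on the amide carbon, and where along the way does the energy peak?

Tutor: Start with what the drawing shows. In the labelled form, `C[C@@H:9]([OH:5])[CH2:4][C:3](N)=O`, the carbon C9 carries a methyl group, a hydrogen and the hydroxyl oxygen O5. Next to it sits the methylene carbon C4, and C4 is bonded to C3, the carbonyl carbon of a primary amide, which also holds the amino group and the carbonyl oxygen. The products are propene, `C[CH:9]=[CH2:4]`, and carbamic acid, `N[C:3](=O)[OH:5]`. Compare the two sides, and the bookkeeping is quickly done. C3-O5 forms. C4-C3 breaks. C9-O5 breaks. C9-C4 rises to a double bond. O5 keeps its hydrogen throughout, as the drawings show a hydroxyl group on both sides. The four reacting atoms, C9, O5, C3 and C4, form a ring of four atoms at the transition state.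

That leaves several things open which the drawing cannot settle. How high is the barrier? Where on the path does the transition state lie? Does the oxygen let go of C9 while it takes hold of C3, or does one of these happen on its own?

Two conventions are needed for the walk along the path. On energies: unless something else is named, an energy here is an electronic energy at B3LYP-D3(BJ)/def2-SVP in the gas phase, and a barrier is counted from the minimum at the reactant end of the path. On the bonds: by bond order is meant the Wiberg bond order in the IAO basis, by charge the IAO charge.

Now go to the reactant end and look at the distance between the hydroxyl oxygen and the amide carbon, and at the two bonds that are to break. In the calculation, 2% into the stretch of the path in which the bonds change, the electronic energy at B3LYP-D3(BJ)/def2-SVP in the gas phase stands at 23.4 kcal/mol above the minimum at the reactant end of the path; C3-O5 is 2.13 Å long (bond order 0.07), C4-C3 is 1.55 Å long (0.93), C9-O5 is 1.45 Å long (0.93).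

The next place to look is the top of the profile. As to its position, the transition state comes at 56% of the stretch of the path in which the bonds change. Look at the same three bonds there, and ask of each how strongly its two atoms are tied. At that place, 56% into the stretch of the path in which the bonds change, the electronic energy at B3LYP-D3(BJ)/def2-SVP in the gas phase stands at 73.4 kcal/mol above the minimum at the reactant end of the path; C3-O5 is 1.61 Å long (bond order 0.63), C4-C3 is 1.86 Å long (0.54), C9-O5 is 1.94 Å long (0.38). Set these values beside those of the earlier point yourself, bond by bond; that comparison is the best practice you can get from this path.

Student: So is this one continuous event, or are there separate phases?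

Tutor: The computed profile answers that directly: the path runs in one stage. For the character of the saddle point, judged by how far the bond changes have come, the transition state is central.

Student: And the barrier itself?

Tutor: The path's own level yields a barrier in electronic energy above the minimum at the reactant end of the path at B3LYP-D3(BJ)/def2-SVP in the gas phase that comes to 73.4 kcal/mol. A single-point energy on the same geometries yields a barrier in electronic energy above the minimum at the reactant end of the path at ωB97M-V/def2-TZVP//B3LYP-D3(BJ)/def2-SVP in the gas phase that comes to 74.4 kcal/mol.

Student: That leaves my question about the oxygen and its two carbon partners.

Tutor: For that pair of bonds the calculation has a clear statement: along the path C3-O5 and C9-O5 change together.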